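How far along its path does the saddle point of the step `[CH3:9][OH:8].Fc1ccccc1[N:3]=[CH2:6]>>[CH2:9]=[O:8].Fc1ccccc1[NH:3][CH3:6]` lie, and where does that place it among the steps of its class?

H9-C6 and H8-N3 have to form, and H9-C9 and O8-H8 have to break. As drawn, from left to right, this step is an uncatalysed transfer of two hydrogens from an alcohol to an imine.

The alcohol is methanol, `[CH3:9][OH:8]`. Its one carbon, C9, carries three hydrogens, H9 among them, and the oxygen O8, which in turn carries H8. Nothing but hydrogen and O8 sits on C9, and nothing but C9 and H8 sits on O8. The imine, `[CH2:6]=[N:3]c1ccccc1F`, has a methylene end, C6, joined by a double bond to N3. C6 carries two hydrogens and no other group. N3 carries the fluorophenyl group, a six-membered ring joined to N3 through one ring carbon, with the fluorine on the ring carbon next to that one. All the species as drawn are neutral.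

Now the account of the step, read from these structures. H9 passes from carbon to carbon: H9-C9 breaks and H9-C6 forms. H8 passes from oxygen to nitrogen: O8-H8 breaks and H8-N3 forms. With both hydrogens gone from the alcohol's reacting pair, C9-O8 rises to a double bond, and the product on that side is formaldehyde, `[CH2:9]=[O:8]`. On the other side C6-N3 drops to a single bond, and the product is the secondary amine `[CH3:6][NH:3]c1ccccc1F`. In it N3 carries the former H8, C6 and the fluorophenyl group, and C6 has become a methyl group, with the former H9 as its third hydrogen. The fluorophenyl group keeps all its bonds, and none of them stands among those that change.

The heavy atoms that react are two neighbouring pairs, C9 and O8 in one molecule, C6 and N3 in the other. C9 and C6 stay unjoined as drawn, and so do O8 and N3. The four bonds that form and break all run to H8 or H9.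

A bond's progress is the share made of its change in Wiberg bond order from end to end of the path; the energies, electronic, in the gas phase, at B3LYP-D3(BJ)/def2-SVP, count from the complex of the two partners. The step has a barrier of 29.6 kcal/mol and a reaction energy of -3.2 kcal/mol. The saddle point in numbers: H9-C6 1.51 Å (bond order 0.35), H8-N3 1.16 Å (bond order 0.57), H9-C9 1.28 Å (bond order 0.59) and O8-H8 1.33 Å (bond order 0.32). The 76 steps of its class, computed alike, have a median of 52% for how far the four forming and breaking bonds have come at the saddle point, and eight of ten lie between 49% and 56%; here it is 49% on the mean: this step lies at the lower edge of that span, within a point of its end. Of these steps the half with a reaction energy of +3.8 kcal/mol or under has its saddle points at a median of 50%, the other half at 54%: in this class the bonds have come less far at the saddle points of the less uphill steps; this step is of the less uphill half. Three classes, computed alike and ordered by their median reaction energies, each with that median and, behind it, the median of how far the bonds have come at its saddle points: 169 steps of the kind a retro-Diels-Alder loss of carbon dioxide from the bicyclic adduct of a 2-pyrone and an alkyne: -53.1 kcal/mol, 39%; 399 steps of the kind a 1,3-dipolar cycloaddition of a nitrone to an alkene: -20.2 kcal/mol, 39%; this step's own class, 76 steps: +3.8 kcal/mol, 52%. In this step's class the bonds have come within 4 points of the class's median in eight of ten or more of the steps: so much to allow for on a next step of the class; less far the less uphill that next step is.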